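`C=CC[N+:9](=[CH2:3])[O-:8].COC(=O)[CH:1]=[CH2:5]`

Question: which groups sit at the reacting atoms of this step, and which bonds change between those atoms?

An allyl group sits on N9 of `C=CC[N+:9](=[CH2:3])[O-:8]`, and a methoxycarbonyl group sits on C1 of `COC(=O)[CH:1]=[CH2:5]`; the two molecules give `C=CC[N:9]1[CH2:3][C@@H:1](C(=O)OC)[CH2:5][O:8]1`. The step drawn here, read from left to right, is a 1,3-dipolar cycloaddition of a nitrone to an alkene.

In the nitrone, N9 bears a formal positive charge and O8 a formal negative charge; N9 is joined to the methylene carbon C3 by a double bond and to O8 by a single bond. In the alkene, C1 carries one hydrogen besides the methoxycarbonyl group, and C5 is a methylene end. Two bonds form: C3-C1 joins the nitrone carbon to the carbon bearing the methoxycarbonyl group, and O8-C5 joins the nitrone oxygen to the methylene end. C3-N9 drops to a single bond, and C1-C5 drops to a single bond. The product is a neutral ring of five atoms, N9, C3, C1, C5 and O8, and C1 is drawn there as a stereocentre. The transition state is exo, with the methoxycarbonyl group as reference, and s-trans.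

Every barrier is taken from the separated molecules; the barriers told here are electronic energies, all at B3LYP-D3(BJ)/def2-SVP; no structure was relaxed in a solvent model: each such model acts on the gas-phase geometries as they are. The barrier of this step is 3.2 kcal/mol in the gas phase, 5.4 kcal/mol in a conductor-like polarizable continuum model of acetonitrile; that makes a shift of +2.2 kcal/mol. Taking the 489 counted steps of the class together, the median shift of the barrier is +3.0 kcal/mol; eight of ten lie between +1.6 kcal/mol and +4.4 kcal/mol; this step, itself counted, lies within that span. Should a further step of the class come up, its barrier in the gas phase plus 3.0 kcal/mol stands for the one in the conductor-like model of acetonitrile; the margin that goes with the estimate is 1.4 kcal/mol, the farthest that the span runs from its median; the margin speaks of the shift alone and leaves open whether the continuum model is right. With this step's own numbers the rule reads 3.2 kcal/mol plus 3.0 kcal/mol, or 6.2 kcal/mol, while the conductor-like model of acetonitrile gives 5.4 kcal/mol, so that 0.8 kcal/mol lies between the two, inside the margin; the barrier in the gas phase, left as it is, lies 2.2 kcal/mol from the value computed in the conductor-like model of acetonitrile.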